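What bonds have to be made and broken in `COC(=O)[c:2]1[n:8][n:4][cH:1][n:11][n:6]1.c1ccc([C:5]#[CH:10])nc1>>COC(=O)[C@:2]12[N:8]=[N:4][C@H:1]([N:11]=[N:6]1)[CH:10]=[C:5]2c1ccccn1`, and how high is the barrier of this step? The step drawn here, read from left to right, is a Diels-Alder reaction of an azine with an alkyne. The bonds to be made are C2-C5 and C1-C10, two new carbon-carbon single bonds, and no bond has to be broken outright: every other change is a change of bond order. The azine is `COC(=O)[c:2]1[n:8][n:4][cH:1][n:11][n:6]1`, a six-membered ring of four nitrogen atoms and two carbon atoms, read round as C2, N8, N4, C1, N11, N6. C2 bears the ester group, a methyl ester joined through its carbonyl carbon, and C1 bears a hydrogen atom. These two carbons lie across the ring from each other, with the N8-N4 link on one side and the N6-N11 link on the other. The alkyne is `[CH:10]#[C:5]c1ccccn1`, a terminal alkyne: C5 carries a pyridine ring, joined through the ring carbon next to the ring nitrogen, and C10 carries a hydrogen atom. The pairing as drawn puts the carbon with the pyridine ring on the carbon with the ester group, and the two hydrogen-bearing carbons on each other. Each of C2-N6, C2-N8, N11-C1 and N4-C1 drops to a single bond, each of N6-N11 and N8-N4 rises to a double bond, and the triple bond C5-C10 becomes a double bond. The product is a bicycle with C2 and C1 as bridgeheads and three bridges of two atoms each. C2 now bears the ester group, N6, N8 and C5; C1 bears its hydrogen atom, N4, N11 and C10. The two barriers are taken from the separated molecules; one level serves throughout, B3LYP-D3(BJ)/def2-SVP, for geometries and harmonic frequencies too; free energies are for ideal gases at 1 atm each, 298.15 K; in this class two molecules meet at the saddle point. A free energy of activation holds more than the electronic barrier: the changes in zero-point energy and thermal enthalpy, and the entropy change times minus the temperature. This step's barrier is 7.5 kcal/mol in electronic energy and 22.3 kcal/mol in free energy: a correction of +14.8 kcal/mol. Taken alone the entropy term amounts to +14.5 kcal/mol; joining two freely moving molecules into one unit at the saddle point trades translation and rotation for vibration. The class is counted over 182 steps: their median correction is +14.5 kcal/mol, and four in five of them fall between +12.5 kcal/mol and +16.4 kcal/mol; the step told here lies inside that range. Expect a further step's barrier in free energy to be its electronic barrier plus 14.5 kcal/mol, with a margin of 2.0 kcal/mol, as in at least four of five counted steps of the class. The rule's answer for this step is 22.0 kcal/mol, the calculated barrier 22.3 kcal/mol; they part by 0.3 kcal/mol: inside the margin.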